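A carbon bearing a methyl group, an amino group and two different methylene arms is the heart of this step: `C[C@:4](N)([CH2:2]O)[CH2:9][O:3]N>>C[C@@:4](N)([O:3]N)[CH2:9][CH2:2]O`. A carbon-carbon bond forms, a carbon-oxygen bond forms, a carbon-carbon bond breaks and a carbon-oxygen bond breaks: this step and the other members of its class, steps that start from one molecule, taken from two public data sets and computed anew, share this pattern of bonds. Membership goes by the changing bonds and by which of them share an atom, not by what else the molecule bears; the largest member has 10 non-hydrogen atoms.

C4 is the carbon with the methyl group, the amino group and the two methylene arms. Its arm through C2 is a methylene that ends in a hydroxyl group. Its arm through C9 is a methylene joined to O3, and O3 in turn carries an amino group, which puts an oxygen-nitrogen link at the end of that arm. The reacting atoms are the two methylene carbons, C4 and O3. Two bonds break: the C4-C2 bond breaks, which takes the hydroxymethyl arm off C4, and the C9-O3 bond breaks, which takes the oxygen with its amino group off C9. Two bonds form: the C9-C2 bond forms and the C4-O3 bond forms. At the saddle point the reacting atoms C4, C2, C9 and O3 form a ring of four atoms. In the product, C9 now bears C2, which makes a two-carbon chain on C4 that ends in the hydroxyl group, and C4 now bears O3 directly, giving it two bonds to heteroatoms, one to its amino nitrogen and one to O3.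

Counted from the minimum at the reactant end of the path: electronic energies, gas phase, geometries from B3LYP-D3(BJ)/def2-SVP throughout. 83.9 kcal/mol at M06-2X/def2-TZVP, 83.3 kcal/mol at ωB97M-V/def2-TZVP: this step's barrier moves by -0.6 kcal/mol between the two. In its class, 95 steps computed alike, the same change comes to -1.0 kcal/mol in the median and to between -2.8 kcal/mol and -0.1 kcal/mol in eight of ten: this step lies inside that span. The class's median move, -1.0 kcal/mol, is smaller than the allowance, so it is the allowance that counts; for a next step of this class computed alike, add the class's median to its barrier at M06-2X/def2-TZVP and allow 1.8 kcal/mol either way for the barrier at ωB97M-V/def2-TZVP: eight of ten or more of the counted steps lay inside. This step's own barriers, 83.9 kcal/mol at M06-2X/def2-TZVP and 83.3 kcal/mol at ωB97M-V/def2-TZVP, differ by 0.6 kcal/mol; adding the median gives 82.9 kcal/mol and leaves 0.4 kcal/mol: within the allowance. This step is itself among the 95 steps counted.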